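`[CH2:2]=[CH:7][CH:9]=[CH2:1].CS[C:5]1=[CH:3]C(=O)C=CC1=O`

Let me look at what is drawn. In the ring molecule, C5 carries a methylthio group and stands next to a carbonyl carbon. Its double-bond partner C3 carries a hydrogen and also stands next to a carbonyl carbon. That ring has six atoms. The other molecule is a chain of four carbons with a double bond at each end, C2 and C1 are its end carbons, and it bears no substituent.

The step as drawn is `[CH2:2]=[CH:7][CH:9]=[CH2:1].CS[C:5]1=[CH:3]C(=O)C=CC1=O>>CS[C@:5]12C(=O)C=CC(=O)[C@H:3]1[CH2:1][CH:9]=[CH:7][CH2:2]2`. I read off the changes. C2-C5 forms. C1-C3 forms. C5-C3, C2-C7 and C1-C9 drop to single bonds, and C7-C9 rises to a double bond.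

The step drawn here, read from left to right, is a Diels-Alder reaction.

At the saddle point the reacting atoms form a ring of six atoms, and the shape is exo. I fix the geometry now. The saddle point and the minima on both sides were optimised at B3LYP-D3(BJ)/def2-SVP. Every other level here is a single point on those geometries. So I have three questions. How high is the barrier at the geometry's own level? What does each other level give on the same structures? And what happens to the reaction energy?

The level is B3LYP-D3(BJ)/def2-SVP in the gas phase, the energies are given in electronic energy and a barrier is counted from the separated molecules, unless something else is named. I start with a barrier that comes to 8.3 kcal/mol above the separated molecules, in electronic energy at B3LYP-D3(BJ)/def2-SVP in the gas phase. Next on my list is a barrier that comes to 21.1 kcal/mol above the separated molecules, in electronic energy at B3LYP/def2-SVP//B3LYP-D3(BJ)/def2-SVP in the gas phase. The following single point brings a barrier that comes to 12.2 kcal/mol above the separated molecules, in electronic energy at B3LYP-D3(BJ)/def2-TZVP//B3LYP-D3(BJ)/def2-SVP in the gas phase. The remaining one brings a barrier that comes to 12.0 kcal/mol above the separated molecules, in electronic energy at M06-2X/6-31G(d)//B3LYP-D3(BJ)/def2-SVP in the gas phase.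

Now the product side, in the same order. I begin with a reaction energy of -41.9 kcal/mol between the separate, relaxed molecules of the two sides, in electronic energy at B3LYP-D3(BJ)/def2-SVP in the gas phase. Next I write down a reaction energy of -29.7 kcal/mol between the separate, relaxed molecules of the two sides, in electronic energy at B3LYP/def2-SVP//B3LYP-D3(BJ)/def2-SVP in the gas phase. Then comes a reaction energy of -33.3 kcal/mol between the separate, relaxed molecules of the two sides, in electronic energy at B3LYP-D3(BJ)/def2-TZVP//B3LYP-D3(BJ)/def2-SVP in the gas phase. I close this list with a reaction energy of -47.6 kcal/mol between the separate, relaxed molecules of the two sides, in electronic energy at M06-2X/6-31G(d)//B3LYP-D3(BJ)/def2-SVP in the gas phase.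

Last, the barrier shifts against the geometry's own level. Which way does each one go, and by how much? I take the dispersion term on its own: at B3LYP-D3(BJ)/def2-SVP, in electronic energy, the D3(BJ) dispersion term lowers the barrier, counted from the separated molecules, by 12.8 kcal/mol. I turn to the other basis set: from B3LYP-D3(BJ)/def2-SVP to B3LYP-D3(BJ)/def2-TZVP//B3LYP-D3(BJ)/def2-SVP the barrier, counted from the separated molecules, rises by 3.9 kcal/mol; both barriers are in electronic energy in the gas phase. I finish with the other functional: from B3LYP-D3(BJ)/def2-SVP to M06-2X/6-31G(d)//B3LYP-D3(BJ)/def2-SVP the barrier, counted from the separated molecules, rises by 3.7 kcal/mol; both barriers are in electronic energy in the gas phase. Outside that comparison, for steps of this kind the more reliable ωB97M-V/def2-TZVP puts the reaction energy about 10 kcal/mol lower than B3LYP-D3(BJ)/def2-TZVP does, which would make it about -43 kcal/mol for this step. ωB97M-V/def2-TZVP also gives this step a barrier of 15.6 kcal/mol.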